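I start with what the forecaster could see, and what it could not see. It saw the two structures, the bonds that change, the method and the medium. It saw no energy, no length, no bond order. I put myself in the same seat.

The reactant is `C=[CH:4]/[N:2]=[N:7]/N`. The product is `C=[C-:4][NH:2][N:7]=[NH2+]`. I read the drawings. H4 sits on C4, a vinylic carbon. C4 is bonded directly to N2. In the product the former H4 sits on N2. So C4-H4 breaks and N2-H4 forms. C4 is drawn with a formal negative charge in the product. The terminal nitrogen is drawn with a formal positive charge. N7-N2 drops to a single bond as drawn, and the bond from N7 to the terminal nitrogen rises to a double bond. The hydrogen moves between two neighbouring atoms, so C4, H4 and N2 make a ring of three at the crossing.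

Now the forecast. The forecaster reasoned that a shift between directly bonded atoms would force the hydrogen into a tight bridge over C4 and N2. It argued that the migrating hydrogen could bring nothing to stabilise that crossing. In the forecaster's view N2 would take up the hydrogen only once the carbanion at C4 had almost developed. The forecaster thought that the nitrogen chain might help by taking up charge, but it judged that this help would be offset by the cationic terminus. The forecaster concluded that the barrier should be very high. It expected a late transition state. The breaking bond was expected to be clearly stretched. The forming bond was expected to be near its final length, though still elongated.

That is the forecast. I move to the calculation, geometry to begin with.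

I need reference lengths at the two ends. The optimised structures have C4-H4 measuring 1.10 Å at the reactant end of the path and N2-H4 measuring 1.04 Å at the product end of the path. Now the saddle point, bond by bond. For the forming bond I find N2-H4 measuring 1.20 Å at the transition state. On this length, the forecast of 1.28 Å for N2-H4 is 0.08 Å longer than the calculated value and counts as a hit. The breaking bond comes next, with C4-H4 measuring 1.46 Å. The forecast of 1.40 Å for C4-H4 is 0.06 Å shorter than the calculated value and counts as a hit.

Lengths are one measure. Bond orders are another. A word on definitions: by bond order is meant the Wiberg bond order in the IAO basis, by charge the IAO charge, at B3LYP-D3(BJ)/def2-SVP. The saddle point carries an N2-H4 bond order of 0.52 at the transition state and a C4-H4 bond order of 0.33. How far along is each bond? N2-H4 has covered 63% of the way to its product bond order. C4-H4 has covered 65% of the way to its product bond order. At the transition state, C4-H4 and N2-H4 are about equally far along. The computed measure for this is a synchronicity of 0.99 at the transition state. The path runs in one stage. The two bonds outside the transfer also have values there: a C4-N2 bond order of 1.24 at the transition state and an N7-N2 bond order of 1.52.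

Where does the saddle point lie on the path? On average the two forming and breaking bonds stand at 64% of their change in bond order. Concerning its position, the blind forecast that the transition state would be late holds: the saddle point is late.

What does the hydrogen carry while it crosses? On H4 I find a charge of 0.14 e on H4 at the reactant end of the path and a charge of 0.25 e on H4 at the transition state. For C4 the values are a charge of -0.03 e on C4 at the reactant end of the path and a charge of -0.10 e on C4 at the transition state.

Only the energy is left. The convention comes before any value: barriers are counted from the minimum at the reactant end of the path; unless something else is named they are given in electronic energy, in the gas phase, at ωB97M-V/def2-TZVP//B3LYP-D3(BJ)/def2-SVP. The two ends of the path are separated by a 55.5 kcal/mol reaction energy in electronic energy between the minima at the two ends of the path at ωB97M-V/def2-TZVP//B3LYP-D3(BJ)/def2-SVP in the gas phase. How high is the crossing? I go through the methods one at a time. At the geometry's own method there is a barrier of 85.3 kcal/mol in electronic energy above the minimum at the reactant end of the path at B3LYP-D3(BJ)/def2-SVP in the gas phase. A second functional yields a barrier of 89.1 kcal/mol in electronic energy above the minimum at the reactant end of the path at M06-2X/def2-TZVP//B3LYP-D3(BJ)/def2-SVP in the gas phase. The third gives a barrier of 89.8 kcal/mol in electronic energy above the minimum at the reactant end of the path at ωB97M-V/def2-TZVP//B3LYP-D3(BJ)/def2-SVP in the gas phase. For the height of the crossing, the blind forecast of 68.0 kcal/mol for the barrier in electronic energy above the minimum at the reactant end of the path at ωB97M-V/def2-TZVP//B3LYP-D3(BJ)/def2-SVP in the gas phase lies 21.8 kcal/mol under the calculated value.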